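`COC(=O)[C:10]1=[C:5](C(C)=O)[O:4][C:8](=[O:9])[C:2]1=[O:1]`

A methyl ester group sits on C10 and an acetyl group on C5, the two carbons of the ring double bond in the reactant `COC(=O)[C:10]1=[C:5](C(C)=O)[O:4][C:8](=[O:9])[C:2]1=[O:1]`. C5 also holds the ring oxygen O4. O4 is bonded to C8, a carbonyl carbon bearing O9, and C8 is bonded to C2, a second carbonyl carbon bearing O1. C2 closes the ring back to C10, so the ring has five atoms: C10, C5, O4, C8 and C2. Two carbonyl groups therefore stand side by side in the ring, and the ring oxygen is attached to one of them. The ring carbons carry no hydrogen at all.

The reaction as drawn is `COC(=O)[C:10]1=[C:5](C(C)=O)[O:4][C:8](=[O:9])[C:2]1=[O:1]>>COC(=O)[C:10]([C:5](C(C)=O)=[O:4])=[C:2]=[O:1].[C-:8]#[O+:9]`. One molecule goes in and two come out. Reading across the arrow, C8 and O9 leave the ring as a unit, and that takes two cuts: O4-C8 breaks and C8-C2 breaks, in the same step. The piece that leaves is carbon monoxide, `[C-:8]#[O+:9]`, and the C8-O9 double bond of the ring ends as its triple bond. The ring is now open, and the atoms left behind form a chain that needs new bonding. At one end, O4-C5 rises to a double bond, so C5 becomes a ketone carbon right beside the acetyl carbonyl. In the middle, C10-C5 drops to a single bond. At the other end, C2-C10 rises to a double bond, so C10, C2 and O1 make up a ketene. The organic product is `COC(=O)[C:10](=[C:2]=[O:1])[C:5](=[O:4])C(C)=O`. The methyl ester group stays on C10 and the acetyl group stays on C5.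

Energies are electronic, at B3LYP-D3(BJ)/def2-SVP; the barrier is counted from the minimum at the reactant end of the path; each number in a solvent rests on single points at the gas-phase geometries and is set against the gas phase; 0.5 kcal/mol or less counts as about the same. In the calculation this ring opening has a barrier of 22.5 kcal/mol in the gas phase. Acetonitrile raises the barrier by 2.5 kcal/mol in the conductor-like model and raises it by 3.7 kcal/mol in SMD. Toluene raises the barrier by 1.4 kcal/mol in the conductor-like model and raises it by 2.2 kcal/mol in SMD. Of the two solvents in the conductor-like model, acetonitrile gives the higher barrier, by 1.1 kcal/mol. Charges are IAO charges. The labelled atoms are C10, C5, O4, C8 and C2 of the ring as drawn, with the carbonyl oxygens O1 and O9, and at them O4-C8 and C8-C2 break, O4-C5 and C2-C10 rise to double bonds, and C10-C5 drops to a single bond. At the transition state the labelled atoms bear about as much charge, signs aside, as at the reactant end of the path. Of every 100 steps computed alike whose labelled atoms bear about as much charge, signs aside, at the transition state, acetonitrile in the conductor-like model lowers the barrier in 51, leaves it about the same in 33 and raises it in 16: this step is one of the 16 with the higher barrier; in SMD acetonitrile raises this step's barrier.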